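Let us put the reaction on the board: `[H]/[N:3]=[N+:6](\[C:8]#N)[CH-:7]C>>[H]/[N:3]=[N:6]/[CH:7](C)[C:8]#N`. Of the bond from the central nitrogen to the cyano carbon and the new bond from that cyano carbon to the carbon bearing the methyl group, which has come furthest at the transition state?

We go from `[H]/[N:3]=[N+:6](\[C:8]#N)[CH-:7]C` to `[H]/[N:3]=[N:6]/[CH:7](C)[C:8]#N`. As drawn, a positively charged nitrogen holds a cyano group, a negatively charged carbon and a doubly bonded nitrogen. C7-C8 forms and N6-C8 breaks.

The Wiberg bond orders (IAO basis, at B3LYP-D3(BJ)/def2-SVP) of the bonds that change, each at the reactant end of the path, at the transition state and at the product end: C7-C8 0.01, 0.46, 1.02; N6-C8 1.05, 0.81, 0.01; C7-N6 1.37, 1.15, 0.96; N6-N3 1.26, 1.45, 1.98. Both of our bonds meet at C8, the carbon of the cyano group, and of the bonds that form or break, C7-C8, which forms, has come furthest at the transition state, 44% of its change in bond order, and N6-C8, which breaks, least, 23%. The synchronicity at the transition state is 0.68: it is counted only over the bonds that form or break (C7-C8 and N6-C8), not over those that only change their order, and 1 would mean that all of them have gone through the same share of their change in bond order. The transition state has a single imaginary frequency of 600i cm-1; of the stretching of the two forming and breaking bonds in that mode C7-C8 makes up the largest share, 69%.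

The IAO charges on the labelled atoms, at B3LYP-D3(BJ)/def2-SVP, in e, again at the reactant end of the path, the transition state and the product end: C7 -0.08, 0.00, -0.03; C8 0.19, 0.14, 0.13; N6 0.14, 0.05, -0.11; N3 -0.51, -0.40, -0.26. N3 is the terminal nitrogen that bears the hydrogen, and the largest shift toward positive charge among the labelled atoms on the way to the transition state is N3's: 0.11 e. On the drawing N3 is bonded to N6, which puts it next to the N6-C8 bond and one atom further away from C7-C8. About half of the shift in charge on the labelled atoms is done by the transition state.

For the migration of the cyano group from N6 to C7 the calculation finds a barrier in electronic energy above the minimum at the reactant end of the path at ωB97M-V/def2-TZVP//B3LYP-D3(BJ)/def2-SVP in the gas phase that comes to 36.0 kcal/mol.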